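Let us take this case from the structures alone. What could the forecaster see? Only the two reactants, `C=N/C(C)=C\N` and `CO`, the product `C/N=C(/C)C(N)CO`, and the list of bonds that change. What could it not see? Any number of the calculation.

Read the drawn structures yourself. With labels the reaction is `C/[C:5]([N:3]=[CH2:1])=[CH:6]/N.O[CH3:2]>>C/[C:5](=[N:3]/[CH3:1])[CH:6](N)[CH2:2]O`. C2-H2 breaks in the alcohol partner. C1-H2 forms at the methylene carbon on nitrogen, and C6-C2 forms at the carbon that bears the amino group. In the chain between them, C1-N3 drops to a single bond, C5-N3 rises to a double bond, and C6-C5 drops to a single bond. Count the reacting atoms C1, N3, C5, C6, C2 and H2 and you have a ring of six at the transition state.

How did the forecast run? The forecaster judged the carbon-hydrogen bond at C2 to be strong, and it thought that the neighbouring hydroxyl group would weaken that bond only slightly. The forecaster pictured C6 as nucleophilic and C1 as electrophilic, so that H2 would shift toward C1 with some hydridic character while C6 would capture C2. The forecaster reasoned that breaking such a bond while building a carbon-carbon bond, with no catalyst, would demand a large distortion, so it expected a high barrier. The forecaster argued that the reaction should release a moderate amount of energy, since one sigma bond between carbons would replace one pi bond. The forecaster concluded that the transition state should therefore be central. It expected H2 to sit roughly between its two carbons, and it expected C6-C2 to be long but clearly engaged.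

Now the calculation, geometry before energy. The saddle point shows lengths of 2.65 Å for C6-C2 and 1.26 Å for C1-H2 and 1.57 Å for C2-H2 at the transition state. For the hydrogen between its two carbons: C2-H2 at the transition state, 1.57 Å, is longer than C1-H2, 1.26 Å. You need one convention before the bond orders: charges are IAO charges and bond orders are Wiberg bond orders in the IAO basis, at B3LYP-D3(BJ)/def2-SVP on the data set's geometries. The calculation gives C6-C2 with a bond order of 0.26 at the transition state, C1-H2 with a bond order of 0.61 and C2-H2 with a bond order of 0.34. How far has each bond come? C6-C2 has made 28% of its change in bond order, and C1-H2 has made 65% of its change in bond order. For the breaking bond, C2-H2 has made 65% of its change in bond order. For the average, the three forming and breaking bonds have made 52% of their change in bond order on average.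

How high is the barrier? One more convention: what follows is electronic energy at B3LYP-D3/TZVP in the gas phase wherever nothing else is named, with each barrier counted from the separate reactants, each as the data set optimised it on its own. Bond orders and charges are ours, at B3LYP-D3(BJ)/def2-SVP on the geometries of the RGD1 data set; the energies are that set's own, at B3LYP-D3/TZVP; the set assigned the saddle point to this reaction with a trained classifier, and it reports no path followed from it at a DFT level. The calculation gives a barrier of 49.7 kcal/mol in electronic energy at B3LYP-D3/TZVP in the gas phase (above the separate reactants, each as the data set optimised it on its own). For the two sides it gives a reaction energy of -18.5 kcal/mol in electronic energy at B3LYP-D3/TZVP in the gas phase (between the molecules of the two sides, each as the data set optimised it on its own). For the way back it gives a 68.2 kcal/mol reverse barrier in electronic energy at B3LYP-D3/TZVP in the gas phase (above the product as the data set optimised it on its own).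

Now the verdicts, one item each. On the barrier: the blind forecast of 42.0 kcal/mol for the barrier in electronic energy at B3LYP-D3/TZVP in the gas phase (above the separate reactants, each as the data set optimised it on its own) was 7.7 kcal/mol too low. On the position of the transition state: the blind forecast that the transition state would be central holds: the transition state is central. On the carbon-carbon distance: the blind forecast of 2.15 Å for C6-C2 at the transition state was 0.50 Å too short. On the distance from H2 to C1: the forecast of 1.45 Å for C1-H2 was 0.19 Å too long.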